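What does this open chain become when it closes, and which atoms are joined?

Start with the groups on the reacting atoms, all of which can be read off the drawing: `C[C:9]#[N+:5][CH-:8]/[C:2](C)=[N:1]/c1ccc(C(F)(F)F)cc1>>C[c:9]1[n:5][cH:8][c:2](C)[n:1]1-c1ccc(C(F)(F)F)cc1`. As drawn, from left to right, this step is a ring closure of a C-imidoyl nitrile ylide to an imidazole.

On the left side, the chain runs from C9 through N5, C8 and C2 to N1. C9 stands at one end: it bears a methyl group and is triply bonded to N5, and N5 bears a formal positive charge. N5 is singly bonded to C8, a carbon with one hydrogen and a formal negative charge. C8 is singly bonded to C2, which bears the second methyl group and is doubly bonded to N1. N1, at the other end of the chain, bears a benzene ring, and that ring carries a trifluoromethyl group para to N1.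

The right side is a neutral imidazole: a ring of five atoms, three carbons and two nitrogens, with no formal charge anywhere. One bond is new on that side: C9-N1 forms and joins the two ends of the chain. No link between two atoms is gone. In a drawing with localised double bonds, C9-N5 drops to a double bond, C8-C2 rises to a double bond and C2-N1 drops to a single bond. N1 is bonded to C9, C2 and a carbon of the benzene ring; N5 is bonded to C9 and C8 and carries no substituent.

Each reaction energy is taken between the reactant and the product, each at its lowest located minimum; electronic energies in the gas phase are used throughout; one set of geometries, optimised at B3LYP-D3(BJ)/def2-SVP, serves both levels. This step's reaction energy is -59.7 kcal/mol at M06-2X/def2-TZVP and -62.2 kcal/mol at ωB97M-V/def2-TZVP: a shift of -2.5 kcal/mol. Among the 43 steps counted for this class, the shift has its median at -1.8 kcal/mol; -2.5 kcal/mol to -1.3 kcal/mol holds eight of ten; this step is among those counted and lies at the lower end of that span. Given a further step of the class, its reaction energy at M06-2X/def2-TZVP less 1.8 kcal/mol stands for the one at ωB97M-V/def2-TZVP; the margin is 0.7 kcal/mol (how far the span above reaches from its median); such a margin covers the move from one level to the other and says nothing of the error left at the second. Worked on this step, -59.7 kcal/mol less 1.8 kcal/mol makes -61.5 kcal/mol; the calculation at ωB97M-V/def2-TZVP has -62.2 kcal/mol, 0.7 kcal/mol away, inside the margin.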